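Look at `CC(C)C[C:2]([N-:4][N+:9]#[C:1]C)=[O:5]>>CC(C)C[c:2]1[n:4][n:9][c:1](C)[o:5]1`: C1-O5 has to be made, no bond has to be broken outright, and C1-N9, C2-O5 and N4-C2 have to change their order. As drawn, from left to right, this step is a ring closure of an N-acyl nitrile imine to a 1,3,4-oxadiazole.

What do you have on the left? Start at C1. It carries a methyl group and a triple bond to N9, and N9 bears a formal positive charge. N9 is joined to N4, which bears a formal negative charge. N4 is joined to C2, the carbonyl carbon. C2 holds O5 by a double bond and carries an isobutyl group through its methylene end. That gives you an open chain running C1, N9, N4, C2, O5, with the two formal charges on neighbouring nitrogens and a net charge of zero.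

Where are the two ends of that chain? They are C1 and O5, and those are the atoms that meet.

What happens to each bond? C1-O5 forms, and it is the one new bond of the step. It closes the chain on itself. Write the right-hand side with alternating single and double bonds, and you can read off the rest. C2-O5 drops to a single bond. N4-C2 rises to a double bond. C1-N9 goes from a triple bond to a double bond.

Does any group move? No: the methyl group stays on C1 and the isobutyl group stays on C2. And the formal charges? The right-hand side has none. The product is a five-membered ring of two carbons, two adjacent nitrogens and one oxygen, with the oxygen between the two carbons.

Counted from the reactant at its lowest located minimum; in this class one molecule passes through the saddle point; all at B3LYP-D3(BJ)/def2-SVP in the gas phase, the geometries and harmonic frequencies too. Vibrations keep half a quantum each even at absolute zero: the zero-point energy; its change on the way to the saddle point goes into the barrier. A correction of -0.3 kcal/mol leads from 6.5 kcal/mol in electronic energy to 6.2 kcal/mol with zero-point energy. In the 97 reactions counted for this class the median correction is -0.4 kcal/mol, four in five from -0.5 kcal/mol to -0.3 kcal/mol. For a further reaction of the class: its electronic barrier less 0.4 kcal/mol, margin 0.1 kcal/mol: enough in at least four of five counted reactions. Here: 6.1 kcal/mol with the median correction, 6.2 kcal/mol by the calculation: 0.1 kcal/mol apart, inside the margin.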